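The ethyl member: `CC[C:1](C)=[C:3]=O.FC(F)[CH:9]=[O:6]>>CC[C@@:1]1(C)[C:3](=O)[O:6][C@@H:9]1C(F)F`. The chloro member: `C[C:1](Cl)=[C:3]=O.FC(F)[CH:9]=[O:6]>>C[C@@:1]1(Cl)[C:3](=O)[O:6][C@H:9]1C(F)F`. The two reactions drawn here belong to one class: read from left to right, each is a [2+2] cycloaddition of a ketene with a carbonyl compound to a beta-lactone.

What stays the same in both: the aldehyde partner is difluoroacetaldehyde, with C9 as its carbonyl carbon and O6 as its carbonyl oxygen, and C9 also carries one hydrogen and the difluoromethyl group. The other partner is a ketene in both, a cumulated chain in which C1 is double-bonded to C3 and C3 is double-bonded to its own oxygen. C1 carries a methyl group in both members. Two bonds form: C1-C9 and C3-O6. C1-C3 drops to a single bond, and so does C9-O6. No bond is drawn as breaking outright. The new bonds close a four-membered ring of C1, C3, O6 and C9, with the ketene oxygen left outside the ring as the carbonyl oxygen on C3. The one change sits on C1: the ethyl member has an ethyl group there, the chloro member a chlorine atom. Note for later: C1 is a reacting atom that gains a bond, so the varied group stands directly on an atom of the new ring. Each product is a beta-lactone, with C1 now a quaternary ring carbon bearing methyl and the varied group.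

No lower barrier is named where the two lie within 1.0 kcal/mol; a barrier means, for both members, the height above the separated molecules; every barrier below is an electronic energy in the gas phase; the geometries come from B3LYP-D3(BJ)/def2-SVP for both levels. The barriers at B3LYP-D3(BJ)/def2-SVP are 18.3 kcal/mol for the ethyl member and 16.1 kcal/mol for the chloro member, a gap of 2.2 kcal/mol with the chloro member as the lower. At ωB97M-V/def2-TZVP, the ethyl member has a barrier of 20.7 kcal/mol and the chloro member one of 20.1 kcal/mol: the two lie 0.6 kcal/mol apart, too close to call. Going from B3LYP-D3(BJ)/def2-SVP to ωB97M-V/def2-TZVP, the barrier of the ethyl member moves by +2.4 kcal/mol, that of the chloro member by +4.0 kcal/mol; with its sign, as the chloro member's barrier less the ethyl member's, the gap reads -2.2 kcal/mol and then -0.6 kcal/mol: a move of 1.6 kcal/mol. Taking the counted pairs of the class together, 461 pairs of 357 reactions, a single barrier moves by a median of 4.7 kcal/mol, the gap of a pair by a median of 0.7 kcal/mol, signs left aside; eight of ten gaps keep within 1.5 kcal/mol; 338 of the pairs have a gap that is called at B3LYP-D3(BJ)/def2-SVP: at ωB97M-V/def2-TZVP the order is kept in 306 of these, turned round in 4 and too close to call in 28; the count holds this pair too. For a further pair of this class, the gap at B3LYP-D3(BJ)/def2-SVP stands for the gap at ωB97M-V/def2-TZVP, give or take 1.5 kcal/mol in eight cases of ten; the barriers themselves move at least twice as far: 4.7 kcal/mol in the median against 0.7 kcal/mol; these numbers leave aside how near either level comes to the truth. For this pair the gap's move is 1.6 kcal/mol: beyond the 1.5 kcal/mol of eight in ten; the pair's order, called at B3LYP-D3(BJ)/def2-SVP, comes too close to call at ωB97M-V/def2-TZVP.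

How often such an estimate holds was counted on some computed cases of the class; for further cases it may hold less often.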